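Which groups sit at the reacting atoms? The reaction as drawn is `O=[C:6]([CH:1]=[N+:5]=[N-:9])[CH2:4]CCc1ccccc1>>[N:9]#[N:5].O=[C:6]=[CH:1][CH2:4]CCc1ccccc1`.

The step drawn here, read from left to right, is a Wolff rearrangement.

What is the molecule on the left? It is the alpha-diazo ketone `[N-:9]=[N+:5]=[CH:1][C:6](=O)[CH2:4]CCc1ccccc1`. C6 is its carbonyl carbon and stands inside the chain, between C1 and C4. C1 is a carbon with one hydrogen, and it carries the diazo group, made up of N5 and N9. N5 bears a formal positive charge and N9 a formal negative charge. C4 is a methylene carbon, the start of a run of three methylene groups that ends at a phenyl ring.

What stands on the right? There are two molecules: dinitrogen, `[N:9]#[N:5]`, built from N5 and N9, and the ketene `O=[C:6]=[CH:1][CH2:4]CCc1ccccc1`. Neither carries a formal charge. In the ketene, C6 is the terminal carbon of the chain, with the oxygen at one end of it and C1 as its carbon partner.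

Which bonds are new, and which are gone? One bond forms: C4-C1 is the new bond. Two bonds break: C4-C6 is lost from the chain, and C1-N5 is lost from the diazo group. C6-C1 rises to a double bond. N5-N9, drawn double on the left, is drawn triple on the right.

Energies, geometries and harmonic frequencies alike come from B3LYP-D3(BJ)/def2-SVP, gas phase; both reaction energies are taken between the separate, relaxed molecules of the two sides, the reactant side's energy being taken off the product side's; throughout this class one molecule becomes two; each species counts as an ideal gas at 1 atm, 298.15 K. The electronic reaction energy of this step, -20.9 kcal/mol, becomes -34.3 kcal/mol in free energy: the correction amounts to -13.4 kcal/mol. One molecule ends as two, so vibration has turned into free motion: the entropy term alone comes to -11.5 kcal/mol; the remaining -1.9 kcal/mol of the correction comes from zero-point energy and thermal enthalpy.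

Class aside, over 8,144 computed steps in which one molecule becomes two, none larger than 24 non-hydrogen atoms, -15.1 kcal/mol is the median correction, and from -17.1 kcal/mol to -13.3 kcal/mol lie four in five; without a class to go by, the estimate is the electronic reaction energy less 15.1 kcal/mol, give or take 2.0 kcal/mol. The margin is too narrow for some kinds of splitting, though, which take off about 18 kcal/mol. -12.7 kcal/mol is the median correction of 110 counted steps of this one class; four in five of them lie from -13.3 kcal/mol to -12.1 kcal/mol; the step told here stands under that range. Knowing the class sharpens the estimate: take 12.7 kcal/mol off the electronic reaction energy of a further step to reach the one in free energy, margin 0.6 kcal/mol (how far that range reaches from its median); what the margin covers is the correction's spread, not the error of a reaction energy.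

On this step, by the count of molecules alone, -20.9 kcal/mol less 15.1 kcal/mol gives -36.0 kcal/mol, 1.7 kcal/mol from the computed -34.3 kcal/mol: inside the count's margin of 2.0 kcal/mol. Worked with the class's median, -20.9 kcal/mol less 12.7 kcal/mol comes to -33.6 kcal/mol, 0.7 kcal/mol from the computed -34.3 kcal/mol, outside the class's margin of 0.6 kcal/mol; here the class's rule comes nearer. With the geometries unchanged, a better level, ωB97M-V/def2-TZVP, gives this step an electronic reaction energy of -32.0 kcal/mol.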